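The molecule is an amidine-like chain: a central carbon carries an amino group, a double bond to a methyl-bearing nitrogen, and a single bond to a nitrogen that holds both an amino group and a vinyl group. In the step `C=[CH:2][N:8](N)/[C:1](N)=[N:6]/C>>C=[CH:2][N:6](C)/[C:1](N)=[N:8]/N` the vinyl group changes its nitrogen: C2-N6 forms and N8-C2 breaks. The reacting atoms make a ring of four atoms at the transition state.

In e, and in the order reactant end of the path, transition state, product end, the labelled atoms bear these IAO charges, at B3LYP-D3(BJ)/def2-SVP: C2 -0.04, 0.05, -0.04; N8 -0.07, -0.21, -0.36; C1 0.34, 0.38, 0.33; N6 -0.42, -0.21, -0.15.

N8 is the nitrogen that holds the amino group and, at the start, the vinyl group; in the drawn product it is the doubly bonded nitrogen of the chain. In the calculation, the largest shift toward negative charge among the labelled atoms on the way to the transition state is N8's: 0.14 e.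

N6 is the methyl-bearing nitrogen, drawn with a double bond to the central carbon at the start and with three single bonds in the product. Among the computed charges, on the way to the transition state N6 has become more positive by 0.21 e: the largest such shift among the labelled atoms.

The Wiberg bond orders (IAO basis, at B3LYP-D3(BJ)/def2-SVP) of the bonds that change, again at the reactant end of the path, the transition state and the product end: C2-N6 0.02, 0.69, 1.10; N8-C2 1.12, 0.66, 0.01; N8-C1 1.04, 1.23, 1.63; C1-N6 1.67, 1.39, 1.11.

C2 is the inner carbon of the vinyl group, the atom that is passed from one nitrogen to the other across the central carbon C1. By the computed bond orders, at the transition state C2-N6, which forms, has gone through 62% of its change in bond order, the most among the bonds that form or break, and N8-C2, which breaks, through 42%, the least.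

Over the bonds that form or break (C2-N6 and N8-C2), and not over those that only change their order, the synchronicity at the transition state comes to 0.80; at 1 all of them would have gone through the same share of their change in bond order.

Added up over the changing bonds that end at one atom, the Wiberg orders at the reactant end of the path, at the transition state and at the product end come to: N8 (N8-C2 and N8-C1): 2.16, 1.89, 1.64, at the transition state neither lowest nor highest by as much as 0.10; N6 (C2-N6 and C1-N6): 1.69, 2.08, 2.21, at the transition state neither lowest nor highest by as much as 0.10.

For the passage of the vinyl carbon C2 through the ring of four atoms the calculation gives a barrier of 54.6 kcal/mol in electronic energy above the minimum at the reactant end of the path at ωB97M-V/def2-TZVP//B3LYP-D3(BJ)/def2-SVP in the gas phase.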